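Look at what the forecaster had on the desk: the two structures, the bonds that change, the level, the medium and the question asked, and not one number from the calculation. You get the same view now: `Fc1cc(F)cc([B:7](c2cc(F)cc(F)c2)[CH2:5][C:1]#[N:8])c1>>Fc1cc(F)cc([B:7](c2cc(F)cc(F)c2)[N:8]=[C:1]=[CH2:5])c1`. As drawn, from left to right, this step is a 1,3 shift of boron from carbon to nitrogen in alpha-boryl nitriles.

What can you read off this drawing? On the left, B7 carries two aryl rings, each with two fluorine atoms, and its third bond goes to the methylene carbon C5. C5 is joined to C1, the carbon of the cyano group, and C1 is bound to N8 by a triple bond. On the right, the boron sits on N8, and the chain from N8 through C1 to C5 is drawn with two double bonds. So B7-N8 forms and B7-C5 breaks. C5-C1 rises to a double bond, and C1-N8 is drawn double where it was triple. Nothing leaves and nothing enters: every atom on the left stands again on the right.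

What would you do with that, having no computer at hand? The forecaster argued that the fluorines would draw density out of the rings and leave B7 more Lewis acidic, and that this would help it grasp the lone pair on N8. The forecaster thought that negative character on C5 would spread into the cyano group as the boron departed. The main cost should be the bending of the linear nitrile, since N8 would have to reach back toward the boron. The forecaster inferred a barrier from that balance of help and cost. The boron should sit roughly midway at the transition state. B7-C5 should be stretched well beyond a normal single bond, and B7-N8 should still be noticeably longer than its final length. The transition state should therefore be central.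

So what does the calculation give? The path runs in one stage, and the saddle point has a single imaginary frequency of 257i cm-1.

Now follow the breaking bond. You start from B7-C5 measuring 1.60 Å at the reactant end of the path and reach B7-C5 measuring 2.05 Å at the transition state. The forecast of 2.05 Å for B7-C5 was exactly right, which counts as a hit.

Turn to the nitrogen side, where the optimised structure has B7-N8 measuring 1.69 Å. The forecast of 1.85 Å for B7-N8 was 0.16 Å too long. The path then carries this bond on to B7-N8 measuring 1.40 Å at the product end of the path.

Next come bond orders and charges: the charges are IAO charges and the bond orders are of Wiberg's kind, in the IAO basis, at B3LYP-D3(BJ)/def2-SVP. The saddle point has a B7-N8 bond order of 0.61 at the transition state beside a B7-C5 bond order of 0.45. Along the chain you find a C5-C1 bond order of 1.38 and a C1-N8 bond order of 2.19. How far has each of the two main bonds come? B7-N8 has made 48% of its change in bond order, and B7-C5 has made 59% of its change in bond order. The two forming and breaking bonds have made 54% of their change in bond order on average. The blind forecast that the transition state would be central holds: the saddle point is central.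

Which motion carries the molecule over the saddle? Of the stretching of the two forming and breaking bonds in the imaginary mode, B7-C5 makes up 81%; of the stretching of the two forming and breaking bonds in the imaginary mode, B7-N8 makes up 19%.

What of the charges? At the methylene carbon you read -0.41 e on C5 at the reactant end of the path and then -0.35 e on C5 at the transition state. For boron you read 0.29 e on B7 at the reactant end of the path and 0.29 e on B7 at the transition state. For N8 the pair is -0.24 e on N8 at the reactant end of the path and -0.24 e on N8 at the transition state.

Now the energies. The level is PBE0-D3(BJ)/def2-TZVP//B3LYP-D3(BJ)/def2-SVP in the gas phase and the energies are given in free energy (low modes after Grimme, 1 M), unless something else is named; a barrier is counted from the minimum at the reactant end of the path. How do the two ends of the step compare? The step comes with a reaction energy in free energy (low modes after Grimme, 1 M) between the minima at the two ends of the path at PBE0-D3(BJ)/def2-TZVP//B3LYP-D3(BJ)/def2-SVP in the gas phase that comes to -6.3 kcal/mol.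

Take the medium next. Going from the gas phase to a conductor-like polarizable continuum model of acetonitrile at B3LYP-D3(BJ)/def2-SVP, in electronic energy, raises the barrier, counted from the reactant at its lowest located minimum, by 2.3 kcal/mol. Going from the gas phase to a conductor-like polarizable continuum model of toluene at B3LYP-D3(BJ)/def2-SVP, in electronic energy, raises the barrier, counted from the reactant at its lowest located minimum, by 1.2 kcal/mol.

And how high is the climb itself? The barrier in free energy (low modes after Grimme, 1 M) above the minimum at the reactant end of the path in the gas phase, always with the saddle point and the minima on both sides as optimised at B3LYP-D3(BJ)/def2-SVP, comes to 25.8 kcal/mol at B3LYP-D3(BJ)/def2-SVP, 23.4 kcal/mol at M06-2X/6-311+G(d,p), 22.3 kcal/mol at M06-2X/6-31G(d), 23.0 kcal/mol at M06-2X/def2-TZVP and 23.0 kcal/mol at PBE0-D3(BJ)/def2-TZVP. The blind forecast of 23.0 kcal/mol for the barrier in free energy (low modes after Grimme, 1 M) above the minimum at the reactant end of the path at PBE0-D3(BJ)/def2-TZVP//B3LYP-D3(BJ)/def2-SVP in the gas phase was exactly right, which counts as a hit.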